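The forecaster could see the two drawn structures, the bonds that change, the level and the medium. It could see no number from the calculation. The reaction is `C/[CH:8]=[C:3](/C)[O:1][C:4](N)=O>>C[CH:8]([C:4](N)=O)[C:3](C)=[O:1]`. In the reactant `C/[CH:8]=[C:3](/C)[O:1][C:4](N)=O` the carbamoyl carbon C4 hangs on the enol oxygen O1. In the product `C[C:3](=[O:1])[CH:8](C)[C:4](N)=O` it hangs on carbon C8, and O1 belongs to a ketone at C3. Between the two pictures C4-C8 forms and C4-O1 breaks. As drawn, C3-O1 rises to a double bond and C3-C8 drops to a single bond. The reacting atoms O1, C3, C8 and C4 make a ring of four atoms at the saddle point.

The forecaster reasoned that a shift of the carbamoyl group within a four-membered ring is geometrically awkward and electronically disfavoured, so that the barrier should be high. It reasoned that the amino group on C4 pushes electron density into that carbon and would make it a poor acceptor for C8, which should add to the barrier. The methyl groups on C3 and C8 were expected to have two opposing effects that would roughly cancel. The forecaster argued that the product should be the stabler side, since a carbon-oxygen double bond replaces a carbon-carbon one, and that the transition state would therefore not be late. The forecaster concluded that the transition state would be central. In the tight ring it expected the forming bond to be long and the breaking bond to be stretched.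

Now to what the calculation gives, geometry first. The saddle point shows C4-C8 at 2.17 Å and C4-O1 at 1.80 Å at the transition state. For what follows, the bond orders are of Wiberg's kind, in the IAO basis and the charges are IAO charges, at B3LYP-D3(BJ)/def2-SVP on the data set's geometries. The two bonds to the shifting carbon appear as C4-C8 with a bond order of 0.33 at the transition state and C4-O1 with a bond order of 0.45. The two bonds of the enol frame appear as C3-O1 with a bond order of 1.35 and C3-C8 with a bond order of 1.33. On how far each of the shifting bonds has changed: C4-C8 stands at 35% of its change in bond order, and C4-O1 stands at 56% of its change in bond order. On their mean: the two forming and breaking bonds have made 46% of their change in bond order on average. The charges in the ring come out as 0.53 e on C4, -0.44 e on O1 and -0.30 e on C8.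

How high does the saddle point stand? For the energies, the level is B3LYP-D3/TZVP in the gas phase and the energies are given in electronic energy, unless something else is named; a barrier is counted from the reactant as the data set optimised it on its own. The saddle point and the energies, at B3LYP-D3/TZVP, come from the RGD1 data set, which assigned the saddle point to this reaction with a trained classifier and reports no path followed from it at a DFT level; ours, on the data set's geometries, are the bond orders and charges, at B3LYP-D3(BJ)/def2-SVP. The calculation gives a barrier of 61.7 kcal/mol in electronic energy at B3LYP-D3/TZVP in the gas phase (above the reactant as the data set optimised it on its own). For the balance of the two sides it gives a reaction energy in electronic energy at B3LYP-D3/TZVP in the gas phase (between the molecules of the two sides, each as the data set optimised it on its own) that comes to -9.3 kcal/mol. For the back reaction it gives a reverse barrier in electronic energy at B3LYP-D3/TZVP in the gas phase (above the product as the data set optimised it on its own) that comes to 71.0 kcal/mol.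

The verdicts come item by item. On the forming bond: the blind forecast of 2.10 Å for C4-C8 at the transition state is 0.07 Å shorter than the calculated value and counts as a hit. On the breaking bond: the forecast of 1.90 Å for C4-O1 is 0.10 Å longer than the calculated value and counts as a hit. On the position of the saddle point: the blind forecast that the transition state would be central holds: this is a central transition state. On the barrier: the blind forecast of 48.0 kcal/mol for the barrier in electronic energy at B3LYP-D3/TZVP in the gas phase (above the reactant as the data set optimised it on its own) lies 13.7 kcal/mol under the calculated value.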